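Student: What number do people mean when they quote the barrier for this cycloaddition?

Tutor: Start with the drawn structures. In `C=C[N:3]=[N+:8]=[N-:2]` the nitrogen N3 carries a vinyl group, N8 sits in the middle and N2 is the terminal nitrogen. In `CC/[CH:6]=[CH:4]/C=O` the carbon C6 bears an ethyl group and C4 bears the aldehyde group. The product `C=C[N:3]1[N:8]=[N:2][C@H:4](C=O)[C@H:6]1CC` has a five-membered ring. Two bonds form: N3-C6 is a new bond, and N2-C4 is a new bond as well. C6-C4 drops to a single bond, and so does N3-N8.

Before any number, here is what somebody with the structures alone would say. The forecaster reasoned that the aldehyde group should pull electron density out of the alkene, and that the azide would act as the richer partner. It thought that the vinyl group on N3 would blunt the azide a little, and that the ethyl group on C6 would offer no electronic help. The forecaster argued that the azide would have to bend, so that the climb should stay appreciable though eased by the aldehyde. For the reaction energy it reasoned that two pi bonds would be traded for two sigma bonds, and that a weak link between nitrogens in the ring should limit the energy released.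

Now a convention is needed: the level is ωB97M-V/def2-TZVP//B3LYP-D3(BJ)/def2-SVP in the gas phase and the energies are given in electronic energy, unless something else is named; a barrier is counted from the separated molecules. For this saddle point the calculation gives a barrier of 18.6 kcal/mol in electronic energy above the separated molecules at ωB97M-V/def2-TZVP//B3LYP-D3(BJ)/def2-SVP in the gas phase. The blind forecast of 19.5 kcal/mol for the barrier in electronic energy above the separated molecules at ωB97M-V/def2-TZVP//B3LYP-D3(BJ)/def2-SVP in the gas phase came out 0.9 kcal/mol too high, which counts as a hit. On the energy of the ring closure, the blind forecast of -26.0 kcal/mol for the reaction energy in electronic energy between the separate, relaxed molecules of the two sides at ωB97M-V/def2-TZVP//B3LYP-D3(BJ)/def2-SVP in the gas phase came out 3.1 kcal/mol too high.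

Next come the other kinds of energy. With the vibrations' zero-point term, going from electronic energy to electronic energy with zero-point energy at B3LYP-D3(BJ)/def2-SVP in the gas phase moves the barrier, counted from the separated molecules, by 1.0 kcal/mol, which counts as about the same. The enthalpy of activation is the difference in enthalpy between the saddle point and the starting molecules, that is, the electronic difference plus zero-point and thermal terms. Here going from electronic energy to enthalpy at B3LYP-D3(BJ)/def2-SVP in the gas phase moves the barrier, counted from the separated molecules, by 0.6 kcal/mol, which counts as about the same. For the free energy, going from electronic energy to free energy (harmonic, 1 atm) at B3LYP-D3(BJ)/def2-SVP in the gas phase raises the barrier, counted from the separated molecules, by 13.1 kcal/mol. Treating the low modes differently leads to a barrier of 32.6 kcal/mol in free energy (low modes after Grimme, 1 atm) above the separated molecules at ωB97M-V/def2-TZVP//B3LYP-D3(BJ)/def2-SVP in the gas phase. With the harmonic treatment and the other standard state, the same saddle point has a barrier of 29.8 kcal/mol in free energy (harmonic, 1 M) above the separated molecules at ωB97M-V/def2-TZVP//B3LYP-D3(BJ)/def2-SVP in the gas phase.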